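A: The forecaster's first thought on seeing `N/[N:1]=[N:8]/[C:9]([NH2:4])=O` and `NN(N)N=C=O` was of an amino group that would have to hop from one atom to another two places along the chain.

B: Let me read the structures for myself. In the reactant N4 is the amino nitrogen on the carbonyl carbon C9. C9 is bonded to N8, and N8 is doubly bonded to N1, which carries the other amino group.

A: Yes. C9-N4 breaks and N4-N1 forms. In the product N1 carries both amino groups and N8 is doubly bonded to C9. The reacting atoms N1, N8, C9 and N4 form a ring of four atoms at the transition state.

B: What did the forecaster make of that ring?

A: The forecaster reasoned that a shift across four centres should be geometrically awkward and should lack an easy orbital route. It reasoned that the lone pair on the migrating nitrogen could help. The forecaster thought that the conjugation between N4 and the carbonyl group would have to be given up, so it expected a barrier above those of ordinary polar rearrangements.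

B: And the geometry at the top?

A: The forecaster pictured the migrating nitrogen suspended between two centres, so both changing bonds should be long there. It expected the new bond to be the longer of the two, since the carbonyl carbon should profit from its growing isocyanate character. With both bonds expected to be partly made, the forecaster judged that the transition state would be central.

B: Then the optimised structure. Where does N4 stand between its two partners?

A: Start with the bond that is given up. The amide bond begins as C9-N4 measuring 1.36 Å at the reactant end of the path, and the saddle point has C9-N4 measuring 1.71 Å at the transition state. On that distance, the forecast of 1.85 Å for C9-N4 is 0.14 Å longer than the calculated value and counts as a hit.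

B: Now the other side of the ring.

A: The optimised saddle point has N4-N1 measuring 1.69 Å, on its way to N4-N1 measuring 1.42 Å at the product end of the path. The blind forecast of 1.95 Å for N4-N1 at the transition state is 0.26 Å longer than the calculated value.

B: Is the motion at the top really that of these two bonds?

A: The saddle point has a single imaginary frequency of 445i cm-1. Within that mode, N4-N1 makes up 57% of the stretching of the two forming and breaking bonds in the imaginary mode, and C9-N4 makes up 43% of the stretching of the two forming and breaking bonds in the imaginary mode. As for the course of the path, the path has a single stage.

B: How high is the top?

A: A convention beforehand: unless something else is named, an energy here is an electronic energy at ωB97M-V/def2-TZVP on geometries from B3LYP-D3(BJ)/def2-SVP in the gas phase, and a barrier is counted from the minimum at the reactant end of the path. The climb to the four-membered ring is a barrier in electronic energy above the minimum at the reactant end of the path at ωB97M-V/def2-TZVP//B3LYP-D3(BJ)/def2-SVP in the gas phase that comes to 66.1 kcal/mol. Set against this, the blind forecast of 48.0 kcal/mol for the barrier in electronic energy above the minimum at the reactant end of the path at ωB97M-V/def2-TZVP//B3LYP-D3(BJ)/def2-SVP in the gas phase lies 18.1 kcal/mol under the calculated value.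

B: What lies on the far side?

A: The product end comes with a reaction energy of 45.8 kcal/mol in electronic energy between the minima at the two ends of the path at ωB97M-V/def2-TZVP//B3LYP-D3(BJ)/def2-SVP in the gas phase.

B: Distances say where the atoms are. How far have the bonds themselves changed?

A: A word on the scheme: the bond orders are of Wiberg's kind, in the IAO basis and the charges are IAO charges, at B3LYP-D3(BJ)/def2-SVP. By that count, N4-N1 has covered 72% of the way to its product bond order at the transition state, and C9-N4 has covered 52% of the way to its product bond order. For the pair, on average the two forming and breaking bonds stand at 62% of their change in bond order.

B: The two bonds of the ring that only change their order?

A: The analysis shows C9-N8 with a bond order of 1.51 and N8-N1 with a bond order of 1.01.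

B: Which leaves the place of the transition state along the path.

A: Regarding that place, the blind forecast that the transition state would be central does not hold: the transition state is late.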